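`COC[C@@H:6]([CH:3]=[CH2:9])[O:7][C:2](OC)=[CH2:5]`

Six atoms carry every change in this step: C5, C2, O7, C6, C3 and C9, which form a ring of six atoms at the transition state, in the boat shape. In the reactant `COC[C@@H:6]([CH:3]=[CH2:9])[O:7][C:2](OC)=[CH2:5]` five of the six links of that ring already exist. C5 is a terminal methylene carbon doubly bonded to C2; C2 bears a methoxy group and is singly bonded to O7; O7 is bonded to C6, the stereocentre that also carries the methoxymethyl group; C6 is bonded to C3, and C3 is doubly bonded to the terminal methylene carbon C9. The two methylene ends are the only neighbours in the ring that are unconnected. In the product `COC/[CH:6]=[CH:3]/[CH2:9][CH2:5][C:2](OC)=[O:7]` this gap is closed: C5-C9 forms, while O7-C6 breaks. The four remaining links shift accordingly. C2-O7 rises to a double bond, giving the carbonyl of a methyl ester, and C6-C3 rises to a double bond, drawn with the trans arrangement. C5-C2 drops to a single bond, and C3-C9 drops to a single bond. The whole reaction reads `COC[C@@H:6]([CH:3]=[CH2:9])[O:7][C:2](OC)=[CH2:5]>>COC/[CH:6]=[CH:3]/[CH2:9][CH2:5][C:2](OC)=[O:7]`.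

One molecule goes in and one comes out, and there is one saddle point between them. How high does that saddle point lie, and from which minimum is the height counted? Does the answer depend on the level at which the energy is evaluated, and on the medium around the molecule? A convention has to be fixed at this point: what follows is electronic energy at ωB97M-V/def2-TZVP on geometries from B3LYP-D3(BJ)/def2-SVP in the gas phase wherever nothing else is named, with each barrier counted from the reactant at its lowest located minimum. Under that convention the calculation finds a barrier in electronic energy above the reactant at its lowest located minimum at ωB97M-V/def2-TZVP//B3LYP-D3(BJ)/def2-SVP in the gas phase that comes to 23.9 kcal/mol.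

The starting point of the count is the first thing to vary. The path that leads back from the saddle point ends in a minimum of its own on the reactant side, and counting from there yields a barrier in electronic energy above the minimum at the reactant end of the path at ωB97M-V/def2-TZVP//B3LYP-D3(BJ)/def2-SVP in the gas phase that comes to 20.9 kcal/mol.

The level of theory is the second. With all geometries kept fixed, the barrier in electronic energy above the reactant at its lowest located minimum in the gas phase, always with the saddle point and the minima on both sides as optimised at B3LYP-D3(BJ)/def2-SVP, comes to 17.5 kcal/mol at B3LYP-D3(BJ)/def2-SVP, 25.4 kcal/mol at M06-2X/6-31G(d), 25.5 kcal/mol at M06-2X/def2-TZVP and 23.9 kcal/mol at ωB97M-V/def2-TZVP. Expressed as a shift, set against B3LYP-D3(BJ)/def2-SVP, M06-2X/6-31G(d)//B3LYP-D3(BJ)/def2-SVP raises the barrier, counted from the reactant at its lowest located minimum, by 7.8 kcal/mol, both in electronic energy in the gas phase. With the triple-zeta basis, set against B3LYP-D3(BJ)/def2-SVP, M06-2X/def2-TZVP//B3LYP-D3(BJ)/def2-SVP raises the barrier, counted from the reactant at its lowest located minimum, by 8.0 kcal/mol, both in electronic energy in the gas phase.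

The medium comes at the end, in two solvents, each described by two continuum models. For toluene, going from the gas phase to a conductor-like polarizable continuum model of toluene at B3LYP-D3(BJ)/def2-SVP, in electronic energy, moves the barrier, counted from the reactant at its lowest located minimum, by 0.2 kcal/mol, which counts as about the same, and going from the gas phase to the SMD (solvation model based on density) continuum model of toluene at B3LYP-D3(BJ)/def2-SVP, in electronic energy, moves the barrier, counted from the reactant at its lowest located minimum, by 0.5 kcal/mol, which counts as about the same. For acetonitrile, going from the gas phase to a conductor-like polarizable continuum model of acetonitrile at B3LYP-D3(BJ)/def2-SVP, in electronic energy, moves the barrier, counted from the reactant at its lowest located minimum, by 0.5 kcal/mol, which counts as about the same, and going from the gas phase to the SMD (solvation model based on density) continuum model of acetonitrile at B3LYP-D3(BJ)/def2-SVP, in electronic energy, moves the barrier, counted from the reactant at its lowest located minimum, by 0.5 kcal/mol, which counts as about the same.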